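`CS[C:5](=[S:8])[O:2][CH2:7][CH2:3]c1ccc(C)cc1`

Three groups sit on C5 in the starting xanthate: a methylthio group, the doubly bonded sulfur S8 and the singly bonded oxygen O2. O2 is bonded to C7, a methylene carbon, and C7 is bonded to C3. C3 bears a para-methylphenyl ring, one plain hydrogen and H3, the hydrogen that takes part in the step. Drawn out, the reaction is `CS[C:5](=[S:8])[O:2][CH2:7][CH2:3]c1ccc(C)cc1>>CS[C:5]([SH:8])=[O:2].Cc1ccc([CH:3]=[CH2:7])cc1`. The step drawn here, read from left to right, is a Chugaev elimination.

One molecule goes in and two come out. H3 leaves carbon for sulfur: the C3-H3 bond breaks and the H3-S8 bond forms. The C7-O2 bond breaks too, and this is the cut that parts the two products. C3-C7 rises to a double bond. On the sulfur side, O2-C5 rises to a double bond and C5-S8 drops to a single bond. At the saddle point the reacting atoms form a ring of six atoms: H3, C3, C7, O2, C5 and S8. The methylthio group on C5 and the methyl group on the aromatic ring take no part in any of these bond changes. The new alkene, `[CH2:7]=[CH:3]c1ccc(C)cc1`, carries the aromatic ring on C3 and ends in a methylene group at C7. The other product, `CS[C:5](=[O:2])[SH:8]`, has a carbonyl group at C5 and a thiol group at S8.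

Electronic energies in the gas phase, barriers from the reactant at its lowest located minimum; both levels on geometries from B3LYP-D3(BJ)/def2-SVP. This step's barrier is 38.0 kcal/mol at B3LYP-D3(BJ)/def2-SVP and 36.8 kcal/mol at B3LYP-D3(BJ)/def2-TZVP: it moves by -1.2 kcal/mol. The 73 steps of its class computed alike show -1.6 kcal/mol in the median for that change, eight of ten between -2.3 kcal/mol and -0.9 kcal/mol: this step lies inside that span. What to allow for on a next step of this class computed alike: 0.7 kcal/mol around the barrier at B3LYP-D3(BJ)/def2-SVP with the class's median added, as in eight of ten or more of these steps. For this step the sum is 36.4 kcal/mol and the barrier at B3LYP-D3(BJ)/def2-TZVP 36.8 kcal/mol: 0.4 kcal/mol apart, within the allowance; taken as it is, the barrier at B3LYP-D3(BJ)/def2-SVP misses that at B3LYP-D3(BJ)/def2-TZVP by 1.2 kcal/mol; this step is one of the 73 steps counted.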